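Note to self, for rereading later. The forecaster had the drawn structures, the bonds that change and the question, and it had no number of the calculation. The step as drawn: `CCOc1cc2c(c[c:7]1[Cl:4])nc(SCCn1ccnc1)n2C.c1cn[n-:3]c1>>CCOc1cc2c(c[c:7]1-[n:3]1cccn1)nc(SCCn1ccnc1)n2C.[Cl-:4]`.

The reaction is an attack of an anionic nucleophile on an aromatic carbon that bears a halogen.

Reading the drawing: C7 carries Cl4 and is bonded to the ring carbon with the ethoxy group. That six-membered ring is fused to a five-membered ring with two nitrogens, one of them bearing a methyl group, and a side chain is attached there through sulfur. The pyrazolide is a five-membered ring with the negative charge drawn on N3. C7-N3 forms and C7-Cl4 breaks.

The forecaster reasoned that the ring lacked a nitro or cyano group and that the ethoxy group would feed electrons into it. It judged the pyrazolide a weak, delocalised nucleophile. The forecaster assumed a bare anion would be highly reactive. It expected ion-dipole attraction to the large substrate to ease the electronic part of the barrier. Joining two species into one should add a free-energy cost on top of that. Chloride was thought to be a good leaving group, but the forecaster reasoned that an unactivated ring would need substantial bond formation before accepting charge. It expected a stretched C7-Cl4 and a short, tight C7-N3 at the transition state.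

On to the calculation. The neural network potential OrbMol v2 gave energies and geometries alike. For these notes, all is gas phase and free energy (298 K, 1 atm, low modes after Grimme), with the separated molecules as the zero, where nothing else is named.

For the drawn step the calculation has a -27.2 kcal/mol reaction energy between the separate, relaxed molecules of the two sides. The step carries a barrier that comes to 23.3 kcal/mol. As to the height, the blind forecast of 27.0 kcal/mol for the barrier lies 3.7 kcal/mol over the calculated value. Only one starting conformer was followed.

Now the geometry. Bond orders (Wiberg) and charges are from GFN2-xTB. The saddle point carries a bond order of 0.51 for C7-N3 at the transition state and a bond order of 0.85 for C7-Cl4.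

Lengths next, beginning with the bond to chlorine. The substrate has a C7-Cl4 distance of 1.74 Å at the reactant end of the path. The optimised saddle point has a C7-Cl4 distance of 1.84 Å at the transition state. The forecast of 2.12 Å for C7-Cl4 is 0.28 Å longer than the calculated value.

The other bond is the new one. The product shows a C7-N3 distance of 1.43 Å at the product end of the path. The saddle point shows a C7-N3 distance of 1.82 Å at the transition state. On the nitrogen side, the forecast of 1.80 Å for C7-N3 is 0.02 Å shorter than the calculated value. The potential was fitted to reproduce ωB97M-V/def2-TZVPD. The numbers include one correction fitted to DFT on like steps: the energy of the saddle point was lowered by three tenths of a kcal/mol.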